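Notes to self on the allyl aryl ether rearrangement, starting at the reactant end, where every bond is still as drawn. The reactant is `COc1c[cH:9][cH:3][cH:10][c:4]1[O:6][CH2:1][CH:7]=[CH2:2]`. A benzene ring carries a methoxy group and, on the neighbouring ring carbon C4, the oxygen O6. O6 holds the allyl chain through C1; C1 is joined to C7, and C7 has a double bond to the terminal carbon C2. The ring carbon C10 sits next to C4 and carries a hydrogen.

The product is `COC1=C[CH:9]=[CH:3][C@H:10]([CH2:2][CH:7]=[CH2:1])[C:4]1=[O:6]`. Reading one drawing against the other: C10-C2 forms, and O6-C1 breaks. C4-O6 rises to a double bond, which gives the ketone. C1-C7 rises to a double bond, while C7-C2 drops to a single bond, so the allyl chain ends up attached by its other end. The atoms O6, C1, C7, C2, C10 and C4 make up the ring of six at the transition state, which has the chair shape. Bonds C10-C3 and C3-C9 lie in the benzene ring beside it, and the ring is drawn as a cyclohexadienone afterwards.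

Questions to carry along the path. Do C10-C2 and O6-C1 change together or one after the other? Where does the transition state lie? How high is the barrier?

Two conventions before any number: bond orders are Wiberg bond orders in the IAO basis, and energies are given in electronic energy at B3LYP-D3(BJ)/def2-SVP in the gas phase, unless something else is named, and a barrier is counted from the minimum at the reactant end of the path.

Now the walk. The things to watch are the two ends of the allyl chain: the distance from C2 to the ring carbon C10, and the distance from C1 to the oxygen O6. At one point on the way to the top, 23% into the stretch of the path in which the bonds change, the electronic energy at B3LYP-D3(BJ)/def2-SVP in the gas phase stands at 23.6 kcal/mol above the minimum at the reactant end of the path; C10-C2 is 2.49 Å long (bond order 0.11), O6-C1 is 1.79 Å long (0.65).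

Next thing to locate is the top itself. On my notes for the path, the transition state comes at 52% of the stretch of the path in which the bonds change. The climb to it comes out as a barrier of 31.3 kcal/mol in electronic energy above the minimum at the reactant end of the path at B3LYP-D3(BJ)/def2-SVP in the gas phase. On the same geometries, the second method returns a barrier of 37.1 kcal/mol in electronic energy above the minimum at the reactant end of the path at ωB97M-V/def2-TZVP//B3LYP-D3(BJ)/def2-SVP in the gas phase.

Past the top, look again at the same two distances and at the bond orders that go with them. On the product side, 76% into the stretch of the path in which the bonds change, the electronic energy at B3LYP-D3(BJ)/def2-SVP in the gas phase stands at 26.3 kcal/mol above the minimum at the reactant end of the path; C10-C2 is 1.93 Å long (bond order 0.66), O6-C1 is 2.37 Å long (0.10).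

That leaves the question of sequence for the two bonds as drawn, the carbon-carbon one and the carbon-oxygen one. The computed bond orders settle it: along the path C10-C2 lags behind O6-C1.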